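`C/[CH:4]=[CH:1]/[CH2:8][O:3]/[CH:6]=[CH:5]\Cc1ccccc1`

A: The bonds to settle are C5-C4, which forms, and O3-C8, which breaks, in `C/[CH:4]=[CH:1]/[CH2:8][O:3]/[CH:6]=[CH:5]\Cc1ccccc1>>C[C@@H:4]([CH:1]=[CH2:8])[C@H:5](Cc1ccccc1)[CH:6]=[O:3]`.

B: Read the structures for me. What stands on C4 and C5 in the reactant?

A: C4 carries the methyl group and C5 the benzyl group. From C4 the chain runs through C1 and C8 to O3, then through C6 to C5. In the product, C4 holds the methyl group and a vinyl group made of C1 and C8, while C5 holds the benzyl group and the aldehyde carbon C6.

B: And the double bonds?

A: C6-O3 rises to a double bond, and so does C8-C1. C5-C6 drops to a single bond, and so does C1-C4.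

A: The step drawn here, read from left to right, is a Claisen-type [3,3]-sigmatropic rearrangement of an allyl vinyl or allyl aryl ether, sulfide or amine.

B: What does the saddle point look like?

A: The optimised structure has the reacting atoms in a ring of six atoms, a chair. That saddle point and the minima on both sides were optimised at B3LYP-D3(BJ)/def2-SVP, and every other level here is a single point on those geometries.

B: How high is the barrier, and how far does the number differ from one level to another? What happens to the reaction energy?

A: The convention comes before any number. The level is B3LYP-D3(BJ)/def2-SVP in the gas phase, the energies are given in electronic energy and a barrier is counted from the reactant at its lowest located minimum, unless something else is named. Take the shifts now. In electronic energy in the gas phase, the change from B3LYP-D3(BJ)/def2-SVP to B3LYP-D3(BJ)/6-31G(d)//B3LYP-D3(BJ)/def2-SVP lowers the barrier, counted from the reactant at its lowest located minimum, by 1.7 kcal/mol.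

B: And the next level?

A: In electronic energy in the gas phase, the change from B3LYP-D3(BJ)/def2-SVP to B3LYP/6-31G(d)//B3LYP-D3(BJ)/def2-SVP raises the barrier, counted from the reactant at its lowest located minimum, by 3.9 kcal/mol.

B: And the remaining level?

A: In electronic energy in the gas phase, the change from B3LYP-D3(BJ)/def2-SVP to PBE0-D3(BJ)/def2-TZVP//B3LYP-D3(BJ)/def2-SVP raises the barrier, counted from the reactant at its lowest located minimum, by 2.2 kcal/mol.

B: Give me the barriers themselves, in the same order, starting from the level of the geometry.

A: The calculation gives the step a 25.5 kcal/mol barrier above the reactant at its lowest located minimum, in electronic energy at B3LYP-D3(BJ)/def2-SVP in the gas phase. Next comes a 23.8 kcal/mol barrier above the reactant at its lowest located minimum, in electronic energy at B3LYP-D3(BJ)/6-31G(d)//B3LYP-D3(BJ)/def2-SVP in the gas phase. Then there is a 29.4 kcal/mol barrier above the reactant at its lowest located minimum, in electronic energy at B3LYP/6-31G(d)//B3LYP-D3(BJ)/def2-SVP in the gas phase.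

B: And the fourth?

A: That one is a 27.7 kcal/mol barrier above the reactant at its lowest located minimum, in electronic energy at PBE0-D3(BJ)/def2-TZVP//B3LYP-D3(BJ)/def2-SVP in the gas phase.

B: Now the reaction energies, taken in that order as well.

A: For the step from the allyl ether to the aldehyde, the computed value is a -14.1 kcal/mol reaction energy between the reactant and the product, each at its lowest located minimum, in electronic energy at B3LYP-D3(BJ)/def2-SVP in the gas phase. Beside it stands a -14.8 kcal/mol reaction energy between the reactant and the product, each at its lowest located minimum, in electronic energy at B3LYP-D3(BJ)/6-31G(d)//B3LYP-D3(BJ)/def2-SVP in the gas phase. Next comes a -10.6 kcal/mol reaction energy between the reactant and the product, each at its lowest located minimum, in electronic energy at B3LYP/6-31G(d)//B3LYP-D3(BJ)/def2-SVP in the gas phase. The remaining entry is a -14.3 kcal/mol reaction energy between the reactant and the product, each at its lowest located minimum, in electronic energy at PBE0-D3(BJ)/def2-TZVP//B3LYP-D3(BJ)/def2-SVP in the gas phase.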